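How high is the barrier for `Br[c:6]1o[cH:9][cH:5][cH:1]1.O=C1C=C(Br)C(=O)[CH:7]=[CH:8]1>>O=C1C=C(Br)C(=O)[C@@H:7]2[C@H:9]3O[C@:6](Br)([CH:1]=[CH:5]3)[C@H:8]12`, and what does its transition state look like?

The forecaster thought the furan ring would be a reluctant diene because it would have to give up its ring stabilization as the new bonds formed, and that the quinone would be a strong partner.

As drawn, from left to right, this step is a Diels-Alder reaction.

Partner A is `Br[c:6]1[cH:1][cH:5][cH:9]o1`, which bears C1, C5, C6 and C9, and partner B is `O=C1[CH:8]=[CH:7]C(=O)C(Br)=C1`, which bears C7 and C8. Read the drawing atom by atom. C6 carries the bromine and is bonded to the ring oxygen, and C9 is the other carbon on that oxygen. C7 and C8 form the double bond between the two carbonyl carbons of partner B, and the bromine of partner B stands on the other double bond. Two bonds form, C6-C8 and C9-C7, and the reacting atoms form a ring of six atoms at the transition state, on an endo path. In the drawn product C1-C5 rises to a double bond, C6-C1 drops to a single bond, C5-C9 drops to a single bond and C8-C7 drops to a single bond.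

The forecaster judged that the bromine on C6 would be a mixed influence on the ring. It expected that bromine to hold back the bond at its own carbon, so C9-C7 should be clearly shorter than C6-C8 at the transition state. The forecaster reasoned that the step would release no great amount of energy, so the transition state should be central on the path. It expected a barrier typical of a furan paired with an activated quinone.

Now for what the calculation does with these two partners. The saddle point between them has a single imaginary frequency of 529i cm-1. Start with the bond at the bromine-bearing carbon: the optimised structure has a C6-C8 distance of 2.11 Å at the transition state, and the forecast of 2.48 Å for C6-C8 proved 0.37 Å too long. On the side of the unsubstituted carbon the geometry shows a C9-C7 distance of 2.02 Å; the forecast of 2.14 Å for C9-C7 proved 0.12 Å too long, which counts as a hit. The path closes with a C6-C8 distance of 1.58 Å at the product end of the path and a C9-C7 distance of 1.58 Å.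

Lengths are one gauge and bond orders another. The bond orders are of Wiberg's kind, in the IAO basis and the charges are IAO charges, at B3LYP-D3(BJ)/def2-SVP. The two forming bonds stand at C6-C8 with a bond order of 0.43 at the transition state and C9-C7 with a bond order of 0.49. In the furan ring the calculation has C1-C5 with a bond order of 1.62, C6-C1 with a bond order of 1.22 and C5-C9 with a bond order of 1.22. The drawn double bond of partner B stands at C8-C7 with a bond order of 1.30. Expressed as progress, C6-C8 has made 47% of its change in bond order, and C9-C7 has made 52% of its change in bond order. The two forming bonds have made 49% of their change in bond order on average, with a synchronicity of 0.94 at the transition state. Along the path the bonds change in one stage. As for where the transition state stands on the path, the blind forecast that the transition state would be central holds: the transition state is central.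

Next, the frontier orbitals: the calculation places the HOMO of partner A at -6.3 eV at B3LYP-D3(BJ)/def2-SVP and the LUMO of partner B at -3.9 eV at B3LYP-D3(BJ)/def2-SVP. The gap from the HOMO of partner A to the LUMO of partner B at B3LYP-D3(BJ)/def2-SVP, 2.4 eV, is smaller than the gap from the HOMO of partner B to the LUMO of partner A at B3LYP-D3(BJ)/def2-SVP, 7.6 eV.

Energy comes next. Unless something else is named, an energy here is an electronic energy at ωB97M-V/def2-TZVP on geometries from B3LYP-D3(BJ)/def2-SVP in the gas phase and a barrier is counted from the separated molecules. Across the whole step the calculation has a -13.5 kcal/mol reaction energy between the separate, relaxed molecules of the two sides, in electronic energy at ωB97M-V/def2-TZVP//B3LYP-D3(BJ)/def2-SVP in the gas phase. Now the split by partner: the 26.7 kcal/mol of electronic energy to distort partner A, the 14.2 kcal/mol of electronic energy to distort partner B and the electronic interaction energy of -29.7 kcal/mol between them add up to the barrier of 11.2 kcal/mol in electronic energy above the separated molecules at B3LYP-D3(BJ)/def2-SVP in the gas phase. The answer to your question is a barrier of 13.5 kcal/mol above the separated molecules, in electronic energy at ωB97M-V/def2-TZVP//B3LYP-D3(BJ)/def2-SVP in the gas phase, and the blind forecast of 15.0 kcal/mol for the barrier in electronic energy above the separated molecules at ωB97M-V/def2-TZVP//B3LYP-D3(BJ)/def2-SVP in the gas phase proved 1.5 kcal/mol too high, which counts as a hit.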